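A: Start with the drawn reactant, `OC[C:4]([S:2][CH2:8][CH:3]=[CH2:9])=[CH2:1]`. C4 carries three things: the hydroxymethyl group, the terminal methylene C1 through a double bond, and sulfur S2. On the other side of S2 sits an allyl group, C8 then C3 then the methylene end C9.

B: And the product?

A: `OC[C:4](=[S:2])[CH2:1][CH2:9][CH:3]=[CH2:8]`. The hydroxymethyl group is still on C4, and the chain now runs from C4 through C1 and C9 to C3 and C8.

B: Then name the bonds.

A: C1-C9 forms. S2-C8 breaks. C4-S2 rises to a double bond, and so does C8-C3. C1-C4 drops to a single bond, and C3-C9 drops to a single bond as well. The six reacting atoms form a ring at the transition state, and its shape is a boat.

B: What would someone say who had only these drawings?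

A: The forecaster reasoned that the hydroxymethyl group is a spectator. It reasoned that the bond from sulfur to carbon is weak next to the carbon-carbon bond being made, so the weak bond should stretch ahead of the new one. The forecaster judged the thioketone to have no special stabilisation, so the saddle point should lie about midway. No intermediate was expected, only a smooth passage over a single saddle point. For the height, the forecaster argued that a boat should cost more than the chair alternative, and it guessed the barrier accordingly.

B: Fine. Before any figure, fix the conventions.

A: For what follows, energies are given in electronic energy at B3LYP-D3(BJ)/def2-SVP in the gas phase, unless something else is named, and a barrier is counted from the minimum at the reactant end of the path. Also, by bond order is meant the Wiberg bond order in the IAO basis, by charge the IAO charge.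

B: Where do the two ends C1 and C9 stand at the start of the stretch, and what does sulfur still have of C8?

A: In the calculation, at 2% of the stretch of the path in which the bonds change the electronic energy at B3LYP-D3(BJ)/def2-SVP in the gas phase is 7.7 kcal/mol above the minimum at the reactant end of the path, with C1-C9 at 2.79 Å (bond order 0.03), S2-C8 at 1.95 Å (0.88).

B: Where on the stretch is the top?

A: The computed path says that the transition state lies at 48% of the stretch of the path in which the bonds change. On its location, the blind forecast that the transition state would be central holds: judged by how far the bond changes have come, the transition state is central.

B: How high is that top?

A: The path's own summit is a 21.3 kcal/mol barrier in electronic energy above the minimum at the reactant end of the path at B3LYP-D3(BJ)/def2-SVP in the gas phase. A single-point energy on the same geometries yields a 29.3 kcal/mol barrier in electronic energy above the minimum at the reactant end of the path at ωB97M-V/def2-TZVP//B3LYP-D3(BJ)/def2-SVP in the gas phase.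

B: And against the number given beforehand?

A: The blind forecast of 31.0 kcal/mol for the barrier in electronic energy above the minimum at the reactant end of the path at B3LYP-D3(BJ)/def2-SVP in the gas phase lies 9.7 kcal/mol over the calculated value.

B: Now look past the summit. What is there between C1 and C9, and what is left at sulfur?

A: On the product side, at 75% of the stretch of the path in which the bonds change the electronic energy at B3LYP-D3(BJ)/def2-SVP in the gas phase is 10.8 kcal/mol above the minimum at the reactant end of the path, with C1-C9 at 1.75 Å (bond order 0.83), S2-C8 at 2.66 Å (0.11).

B: Is there any rest on the way, a second hump?

A: As to the profile, the blind forecast that the path would run in one stage holds: the path has a single stage.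

B: That leaves the sequence of the two sigma bonds. Where does each reach its midpoint?

A: The optimised path has two marks: S2-C8 is half changed at 42% of the stretch of the path in which the bonds change, and C1-C9 is half changed at 54% of that stretch.

B: Does that settle the sequence?

A: The blind forecast that S2-C8 would change before C1-C9 along the path has the numbers leaning in its favour: they put S2-C8 ahead, though not by enough on every measure for a firm call.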